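At the reactant end of the path, before any bond has started to change, the two partners are still two molecules, and the reaction as drawn takes them to one product: `C=CC[N+:6](=[CH2:4])[O-:9].C[C:2]#[C:5]C=O>>C=CC[N:6]1[CH2:4][C:2](C)=[C:5](C=O)[O:9]1`. The step drawn here, read from left to right, is a 1,3-dipolar cycloaddition of a nitrone to an alkyne.

The nitrone is `C=CC[N+:6](=[CH2:4])[O-:9]`. Its nitrogen, N6, carries a formal positive charge and has three neighbours. One is the oxygen O9, which carries a formal negative charge. The second is the methylene end C4, joined to N6 by a double bond. The third is the saturated carbon of an allyl group. C4 bears two hydrogens and no other group. The allyl group ends in a carbon-carbon double bond of its own, and that bond is still drawn in the product.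

The alkyne is `C[C:2]#[C:5]C=O`. Its triple bond joins C2 and C5. C2 bears a methyl group, and C5 bears a formyl group, whose carbonyl carbon is bonded directly to C5. The two alkyne carbons therefore carry different groups, and the drawn product settles which end of the nitrone meets which end of the alkyne.

Two bonds form. C4-C2 is the new carbon-carbon bond, and it joins the methylene end of the nitrone to the alkyne carbon that bears the methyl group. O9-C5 is the new carbon-oxygen bond, and it joins the nitrone oxygen to the alkyne carbon that bears the formyl group. C4-N6 drops to a single bond. C2-C5, a triple bond in the alkyne, is a double bond in the product. N6-O9 is drawn as a single bond on both sides. No bond breaks in the step as drawn, and every atom of the two partners is present in the product, `C=CC[N:6]1[CH2:4][C:2](C)=[C:5](C=O)[O:9]1`.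

In that product N6, C4, C2, C5 and O9 are linked in one ring, and neither formal charge remains. N6 still bears the allyl group, C2 the methyl group and C5 the formyl group, with C4 as a methylene unit between N6 and C2. Between the two ends of the path lies the saddle point, where the reacting atoms form a ring of five atoms.

Counted from the complex of the two partners, the energies are electronic, at B3LYP-D3(BJ)/def2-SVP in the gas phase; how far a bond has come is measured by the share made of its change in Wiberg bond order from end to end of the path. This step's barrier is 12.0 kcal/mol and its reaction energy -41.2 kcal/mol. The saddle point has C4-C2 at 2.00 Å (bond order 0.44) and O9-C5 at 2.38 Å (bond order 0.20). At the saddle point the two forming bonds have come 31% of their way on the mean; its class, 223 steps computed alike, has a median of 31%, with eight of ten from 28% to 33%: this step lies inside that span. Cut in two at their median reaction energy, -43.3 kcal/mol, these steps part so: the more downhill half has its saddle points at a median of 29%, the other half at 32%: in this class the bonds have come less far at the saddle points of the more downhill steps; this step is of the less downhill half. Beside two other classes computed alike, from the most downhill on, each with its median reaction energy and the median of how far the bonds have come at its saddle points: this step's own class, 223 steps: -43.3 kcal/mol, 31%; 2,117 steps of the kind a Claisen-type [3,3]-sigmatropic rearrangement of an allyl vinyl or allyl aryl ether, sulfide or amine: -16.3 kcal/mol, 44%; 333 steps of the kind a cheletropic loss of carbon monoxide from a cyclic ketone to a diene: +28.4 kcal/mol, 58%. A next step of this step's class has 3 points to allow for around the class's median: eight of ten or more of its steps keep within that; less far the more downhill that next step is.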